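Take the bonds that have to be made and broken in `C[S@@:5]([CH2:8][CH:2]=[CH2:9])=[O:7]>>C[S:5][O:7][CH2:9][CH:2]=[CH2:8]`: C9-O7 has to form, and C8-S5 has to break. The step drawn here, read from left to right, is a [2,3]-sigmatropic rearrangement of an allylic sulfoxide or selenoxide (the Mislow-Evans type).

What is the reactant? It is `[CH2:9]=[CH:2][CH2:8][S@:5](C)=[O:7]`, allyl methyl sulfoxide, and one molecule of it gives one molecule of an isomer. Look at the sulfur first. S5 carries a methyl group, the oxygen O7 by a double bond, and the methylene carbon C8 of the allyl chain, and it is drawn as a stereocentre with a defined configuration. O7 has S5 as its one neighbour. The chain runs from C8, with its two hydrogens, through the methine carbon C2 to the terminal methylene carbon C9, and the carbon-carbon double bond of the reactant lies between C2 and C9.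

Which atoms have to meet? Read the atoms in the order O7, S5, C8, C2, C9, and you see that the new bond joins the two ends of that chain. At the saddle point these reacting atoms form a ring of five atoms. The methyl group stays on S5 throughout.

What else has to change? As drawn, C2-C8 rises to a double bond, C9-C2 drops to a single bond, and S5-O7 drops to a single bond.

What do you get? You get `[CH2:8]=[CH:2][CH2:9][O:7][S:5]C`, a sulfenate ester. New in it is the link from O7 to C9, which now stands as a methylene carbon on oxygen, and C8 is now the terminal methylene carbon of the double bond to C2. S5 now bears the methyl group and O7, with no stereocentre drawn.

The geometries come from B3LYP-D3(BJ)/def2-SVP; the barriers, electronic energies in the gas phase, count from the reactant at its lowest located minimum. From M06-2X/def2-TZVP to ωB97M-V/def2-TZVP this step's barrier goes from 25.8 kcal/mol to 26.6 kcal/mol: by +0.8 kcal/mol. Of its class 63 steps are computed alike: for them that move has a median of +0.4 kcal/mol, and eight of ten lie between -0.3 kcal/mol and +1.0 kcal/mol: this step lies inside that span. A small median move, +0.4 kcal/mol: what counts on a next step of this class computed alike is the allowance, 0.7 kcal/mol around the barrier at M06-2X/def2-TZVP with the median added: it held in eight of ten or more of these steps. For this step the sum is 26.2 kcal/mol and the barrier at ωB97M-V/def2-TZVP 26.6 kcal/mol: 0.4 kcal/mol apart, within the allowance; with nothing added the two barriers lie 0.8 kcal/mol apart; this step is one of the 63 steps counted.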